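What can be read off the drawing before any energy is asked for? In `N/[N:7]=[NH+:9]\[CH2-:6]` the three reacting atoms stand in a row: C6, a methylene end carrying a formal negative charge; N9, carrying one hydrogen and a formal positive charge; and N7, which bears an amino group. The other molecule, `[CH2:4]=[CH2:3]`, has nothing but hydrogens on C3 and C4. The product `N[N:7]1[CH2:3][CH2:4][CH2:6][NH:9]1` is a saturated ring, and the amino group still sits on N7.

Which bonds must change to get there? C6-C4 forms and C3-N7 forms. C3-C4 drops to a single bond, and N7-N9 drops to a single bond. At the saddle point the reacting atoms C6, N9, N7, C3 and C4 form a ring of five atoms.

How high is that saddle point, and counted from where? A convention has to be fixed at this point: unless something else is named, an energy here is an electronic energy at B3LYP-D3(BJ)/def2-SVP in the gas phase, and a barrier is counted from the separated molecules. The geometries of the saddle point and of the minima on both sides were optimised at B3LYP-D3(BJ)/def2-SVP, and there the calculation gives an 8.3 kcal/mol barrier in electronic energy above the separated molecules at B3LYP-D3(BJ)/def2-SVP in the gas phase.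

How far does this number move when the same geometries are handed to another functional and another basis set? With the next functional the calculation gives an 11.5 kcal/mol barrier in electronic energy above the separated molecules at M06-2X/def2-TZVP//B3LYP-D3(BJ)/def2-SVP in the gas phase. Against the geometry's own level, going from B3LYP-D3(BJ)/def2-SVP to M06-2X/def2-TZVP//B3LYP-D3(BJ)/def2-SVP, in electronic energy in the gas phase, raises the barrier, counted from the separated molecules, by 3.2 kcal/mol.

And what does the remaining functional make of the same structures? Here the calculation gives a 12.0 kcal/mol barrier in electronic energy above the separated molecules at ωB97M-V/def2-TZVP//B3LYP-D3(BJ)/def2-SVP in the gas phase. As for the shift, going from B3LYP-D3(BJ)/def2-SVP to ωB97M-V/def2-TZVP//B3LYP-D3(BJ)/def2-SVP, in electronic energy in the gas phase, raises the barrier, counted from the separated molecules, by 3.7 kcal/mol.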